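A: Start from `[H]/N=C(\C)[CH2:7][C:8](=O)[C-:9]=[NH2+:6]`. C8 is a carbonyl carbon. On one side it carries the methylene C7, which leads on to the imine carbon with its methyl group. On the other side it carries C9, drawn with a negative formal charge and a double bond to the positively charged N6.

B: And the product?

A: `[H]/N=C(\C)[CH2:7][C:9](=[C:8]=O)[NH2:6]`. C7 now sits on C9, and C8 keeps only its oxygen and C9, each by a double bond. N6 is a plain amino group on C9, and the formal charges are gone.

B: So the methylene moves from one carbon to its neighbour. Name the bonds.

A: C7-C9 forms and C7-C8 breaks. As drawn, C9-N6 drops to a single bond, and C9-C8 rises to a double bond. The imine arm beyond C7 is carried along unchanged.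

B: What do the reacting atoms look like at the saddle point?

A: C7, C8 and C9 form a ring of three atoms there.

B: Then the open questions. How high is the barrier at the level that gave the geometries? How far does it move when other levels are put on those same geometries? State your conventions before any energy.

A: Throughout, the level is B3LYP-D3(BJ)/def2-SVP in the gas phase and the energies are given in electronic energy, unless something else is named; a barrier is counted from the minimum at the reactant end of the path.

B: Good. Take the level of the geometries, then the same method stripped of its correction, then the third level.

A: In that order, on the geometries optimised at B3LYP-D3(BJ)/def2-SVP, the saddle point's and those of the minima on both sides, the barrier in electronic energy above the minimum at the reactant end of the path in the gas phase comes to 20.1 kcal/mol at B3LYP-D3(BJ)/def2-SVP, 20.7 kcal/mol at B3LYP/def2-SVP and 24.0 kcal/mol at ωB97M-V/def2-TZVP.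

B: And the reaction energies, same order?

A: The geometry's own level yields a -20.0 kcal/mol reaction energy in electronic energy between the minima at the two ends of the path at B3LYP-D3(BJ)/def2-SVP in the gas phase. Next comes a -19.8 kcal/mol reaction energy in electronic energy between the minima at the two ends of the path at B3LYP/def2-SVP//B3LYP-D3(BJ)/def2-SVP in the gas phase. The third level returns a -19.0 kcal/mol reaction energy in electronic energy between the minima at the two ends of the path at ωB97M-V/def2-TZVP//B3LYP-D3(BJ)/def2-SVP in the gas phase.

B: Now the shifts of the barrier against the geometry's own level.

A: For the second level, going from B3LYP-D3(BJ)/def2-SVP to B3LYP/def2-SVP//B3LYP-D3(BJ)/def2-SVP, in electronic energy in the gas phase, moves the barrier, counted from the minimum at the reactant end of the path, by 0.6 kcal/mol, which counts as about the same.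

B: And the third?

A: There, going from B3LYP-D3(BJ)/def2-SVP to ωB97M-V/def2-TZVP//B3LYP-D3(BJ)/def2-SVP, in electronic energy in the gas phase, raises the barrier, counted from the minimum at the reactant end of the path, by 4.0 kcal/mol.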